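At the saddle point of this step, how much remains of the bond between the carbamate oxygen and the tert-butyl carbon? Here is the step on the board: `c1ccc(-c2nc(N([C:8](=[O:5])[O:1][C:3](C)(C)[CH3:2])c3ncc(C)cc3)sc2)c(OC)c1>>c1(OC)c(-c2csc(n2)N(c2ncc(cc2)C)[C:8](=[O:1])[OH:5])cccc1.[C:3](=[CH2:2])(C)C`. The drawing shows a loss of isobutene from a tert-butyl carbamate.

Let us read the left side. C8 is the carbonyl carbon, double-bonded to O5 and single-bonded to O1. The nitrogen on C8 carries a methylpyridine ring and a thiazole ring, and the thiazole ring bears a methoxyphenyl group. O1 is bonded to C3, and C3 carries C2 and two further methyl groups. H2 is bonded to C2 in the reactant and to O5 in the product. So one bond forms, O5-H2, and two break, O1-C3 and C2-H2. In the drawn product, C8-O5 turns into a single bond, while C8-O1 and C3-C2 each rise to a double bond.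

That leaves us with open questions. How far has O1-C3 stretched at the transition state? Does H2 stand nearer to C2 or to O5?

In the reactant we have O1-C3 measuring 1.47 Å at the path's start and a C2-H2 distance of 1.09 Å at the reactant end. The saddle point shows O5-H2 of length 1.40 Å and O1-C3 at 2.24 Å and C2-H2 at 1.26 Å. The product has O5-H2 at 0.98 Å in the path's last minimum.

Distances are one measure, and we want a second. For that, GFN2-xTB gave the Wiberg bond orders. The saddle point has an O5-H2 bond order of 0.29 in the transition state, an O1-C3 bond order of 0.16 and a C2-H2 bond order of 0.53. What about the bonds around the carbonyl carbon and between C3 and C2? The same structure has a C8-O5 bond order of 1.34, a C8-O1 bond order of 1.48 and a C3-C2 bond order of 1.39.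

Now we turn to the energies. Here, values are gas-phase free energy (298 K and 1 atm, Grimme's treatment of low modes), measured from the starting minimum. OrbMol v2 (a neural network potential) provided the structures and energies. The potential approximates ωB97M-V/def2-TZVPD. The electronic energies were corrected by a small network taught on related steps at the potential's target DFT level. How high is the climb to this saddle point? The calculation shows a 36.1 kcal/mol barrier. And where does the step come out? For the step as drawn, we find an energy of reaction of 11.2 kcal/mol, between the two end minima, where the products remain together as one complex. The barrier belongs to one initial conformer. The correction enters the electronic energy only, and the thermal terms are the potential's own.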